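`C/[CH:7]=[N+:5](/C)[O-:3].O=C/[CH:9]=[CH:1]/C(F)(F)F`

Let us start with what is on the board. N5 carries a methyl group and the oxygen O3, and C7, double-bonded to N5, carries a methyl group of its own. In the other molecule, the double bond C9-C1 has a formyl group on C9 and a trifluoromethyl group on C1. Here is the whole step as we draw it: `C/[CH:7]=[N+:5](/C)[O-:3].O=C/[CH:9]=[CH:1]/C(F)(F)F>>C[C@@H:7]1[N:5](C)[O:3][C@@H:1](C(F)(F)F)[C@@H:9]1C=O`. As drawn, from left to right, this step is a 1,3-dipolar cycloaddition of a nitrone to an alkene.

Reading the drawing, C7-C9 forms, O3-C1 forms, C7-N5 drops to a single bond and C9-C1 drops to a single bond. The saddle point and the minima on both sides were optimised at B3LYP-D3(BJ)/def2-SVP. At that saddle point the reacting atoms C7, N5, O3, C1 and C9 form a ring of five atoms, and the structure is exo, with the formyl C=O s-trans to the reacting double bond C9-C1. Every other level we discuss today is a single point on those structures.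

So we have two open questions. How high does this saddle point stand above the separated molecules? And how far does that number differ from one level to the next? Energies are given in electronic energy at B3LYP-D3(BJ)/def2-SVP in the gas phase and a barrier is counted from the separated molecules, unless something else is named.

We take the levels by name, one functional after another and, within each, one basis set after another. In the calculation, going from B3LYP-D3(BJ)/def2-SVP to M06-2X/6-31G(d)//B3LYP-D3(BJ)/def2-SVP, in electronic energy in the gas phase, moves the barrier, counted from the separated molecules, by 0.2 kcal/mol: the two values count as about the same. Keeping that name and changing the basis set, going from B3LYP-D3(BJ)/def2-SVP to M06-2X/6-311+G(d,p)//B3LYP-D3(BJ)/def2-SVP, in electronic energy in the gas phase, raises the barrier, counted from the separated molecules, by 3.2 kcal/mol. Turning to the next name, going from B3LYP-D3(BJ)/def2-SVP to ωB97X-D/def2-SVP//B3LYP-D3(BJ)/def2-SVP, in electronic energy in the gas phase, raises the barrier, counted from the separated molecules, by 1.9 kcal/mol. Keeping this name as well and changing the basis set, going from B3LYP-D3(BJ)/def2-SVP to ωB97X-D/6-311+G(d,p)//B3LYP-D3(BJ)/def2-SVP, in electronic energy in the gas phase, raises the barrier, counted from the separated molecules, by 6.2 kcal/mol. The final name on the board stands by itself, and going from B3LYP-D3(BJ)/def2-SVP to ωB97M-V/def2-TZVP//B3LYP-D3(BJ)/def2-SVP, in electronic energy in the gas phase, raises the barrier, counted from the separated molecules, by 5.8 kcal/mol.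

Now the barriers themselves, in the same order of levels. The calculation anchors the row with a 2.3 kcal/mol barrier above the separated molecules, in electronic energy at B3LYP-D3(BJ)/def2-SVP in the gas phase. For the first name it has a 2.1 kcal/mol barrier above the separated molecules, in electronic energy at M06-2X/6-31G(d)//B3LYP-D3(BJ)/def2-SVP in the gas phase. Changing the basis set, it has a 5.5 kcal/mol barrier above the separated molecules, in electronic energy at M06-2X/6-311+G(d,p)//B3LYP-D3(BJ)/def2-SVP in the gas phase. The next name comes in with a 4.2 kcal/mol barrier above the separated molecules, in electronic energy at ωB97X-D/def2-SVP//B3LYP-D3(BJ)/def2-SVP in the gas phase. Its other basis set brings an 8.5 kcal/mol barrier above the separated molecules, in electronic energy at ωB97X-D/6-311+G(d,p)//B3LYP-D3(BJ)/def2-SVP in the gas phase. The calculation closes the row with an 8.1 kcal/mol barrier above the separated molecules, in electronic energy at ωB97M-V/def2-TZVP//B3LYP-D3(BJ)/def2-SVP in the gas phase.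

What about the two sides of the drawn equation, the separate molecules and the product? We read them in the same order. The computed starting value is a reaction energy that comes to -28.5 kcal/mol between the separate, relaxed molecules of the two sides, in electronic energy at B3LYP-D3(BJ)/def2-SVP in the gas phase. For the first name we write down a reaction energy that comes to -38.8 kcal/mol between the separate, relaxed molecules of the two sides, in electronic energy at M06-2X/6-31G(d)//B3LYP-D3(BJ)/def2-SVP in the gas phase. Changing the basis set, we write down a reaction energy that comes to -32.5 kcal/mol between the separate, relaxed molecules of the two sides, in electronic energy at M06-2X/6-311+G(d,p)//B3LYP-D3(BJ)/def2-SVP in the gas phase. The next name comes in with a reaction energy that comes to -35.5 kcal/mol between the separate, relaxed molecules of the two sides, in electronic energy at ωB97X-D/def2-SVP//B3LYP-D3(BJ)/def2-SVP in the gas phase. Its other basis set brings a reaction energy that comes to -28.7 kcal/mol between the separate, relaxed molecules of the two sides, in electronic energy at ωB97X-D/6-311+G(d,p)//B3LYP-D3(BJ)/def2-SVP in the gas phase. The row closes with a reaction energy that comes to -31.2 kcal/mol between the separate, relaxed molecules of the two sides, in electronic energy at ωB97M-V/def2-TZVP//B3LYP-D3(BJ)/def2-SVP in the gas phase.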